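Trust the drawing, and for now nothing else: `Fc1ccccc1[C:7]#[N+:6][S-:2].C[C:3]#[C:4]Br>>C[c:3]1[c:7](-c2ccccc2F)[n:6][s:2][c:4]1Br`. On the left, C7 carries a phenyl ring with a fluorine on the ring carbon next to the point of attachment. C7 is triply bonded to N6, N6 bears a formal positive charge, and S2, bonded to N6, bears a formal negative charge. In the other molecule, C3 carries a methyl group, C4 carries a bromine, and a triple bond joins C3 and C4. Neither of these two carbons has a hydrogen on it. Check each group on the right: the fluorinated ring is still on C7, the methyl group still on C3, the bromine still on C4. The right-hand side holds a five-membered ring. Its atoms run C3, C7, N6, S2, C4 and back to C3. Two bonds form, C7-C3 and S2-C4, and each new bond joins one end of the chain of C7, N6 and S2 to one carbon of the alkyne. C7-N6 and C3-C4 both remain on the right, now as ring bonds.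

As drawn, from left to right, this step is a 1,3-dipolar cycloaddition of a nitrile sulfide to an alkyne.

A sceptic asks for atoms and distances next, and for the terms on which they are given. Those terms come here: the level is B3LYP-D3(BJ)/def2-SVP in the gas phase and the energies are given in electronic energy, unless something else is named; a barrier is counted from the complex of the two partners. Bond orders are Wiberg bond orders in the IAO basis and charges are IAO charges.

What separates C7 from C3, and S2 from C4, at the start? In the calculation, at 2% of the stretch of the path in which the bonds change the electronic energy at B3LYP-D3(BJ)/def2-SVP in the gas phase is 13.4 kcal/mol above the complex of the two partners, with C7-C3 at 2.71 Å (bond order 0.05), S2-C4 at 2.86 Å (0.08).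

Where on that stretch does the transition state stand? By the calculation, the transition state lies at 24% of the stretch of the path in which the bonds change. Is that position early or late? Judged by how far the bond changes have come, the transition state is early. And how high is this saddle point? The calculation gives a 17.3 kcal/mol barrier in electronic energy above the complex of the two partners at B3LYP-D3(BJ)/def2-SVP in the gas phase. Beside it stands a 19.1 kcal/mol barrier in electronic energy above the complex of the two partners at ωB97M-V/def2-TZVP//B3LYP-D3(BJ)/def2-SVP in the gas phase. The path has a single stage.

What lengths and bond orders do C7-C3 and S2-C4 reach toward the close of the stretch? On the computed path, at 96% of the stretch of the path in which the bonds change the electronic energy at B3LYP-D3(BJ)/def2-SVP in the gas phase is 55.5 kcal/mol below the complex of the two partners, with C7-C3 at 1.51 Å (bond order 1.14), S2-C4 at 1.89 Å (1.06).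

At 96% of that stretch the path is not yet at its end: the energy there lies 18.4 kcal/mol above the minimum at the product end of the path. The calculation finds a reaction energy of -73.9 kcal/mol in electronic energy between the minima at the two ends of the path at B3LYP-D3(BJ)/def2-SVP in the gas phase. B3LYP-D3(BJ)/def2-SVP puts this step's reaction energy too high: on the same geometries ωB97M-V/def2-TZVP gives -83.9 kcal/mol.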